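The bonds to make and break in `C[N+:2](=[CH2:5])[N-:4]C(=O)C(F)(F)F.CO[C:9](C)=[CH2:8]>>CO[C@@:9]1(C)[CH2:5][N:2](C)[N:4](C(=O)C(F)(F)F)[CH2:8]1` are these: C5-C9 and N4-C8 are new on the product side, while C5-N2 and C9-C8 each drop to a single bond. The step drawn here, read from left to right, is a 1,3-dipolar cycloaddition of an azomethine imine to an alkene.

One reactant, `[CH2:5]=[N+:2](C)[N-:4]C(=O)C(F)(F)F`, is the azomethine imine, with its three-atom dipole running through C5, N2 and N4. N2 bears the formal positive charge and a methyl group, and it is double-bonded to the methylene carbon C5. N4 bears the formal negative charge and a trifluoroacetyl group. The other reactant, `[CH2:8]=[C:9](C)OC`, is the alkene: C9 bears a methoxy group and a methyl group, and C8 is the alkene's methylene end. The drawing shows no atom or group leaving either molecule.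

The new bond C5-C9 joins the methylene carbon of the dipole to the alkene carbon that bears the methoxy group. The new bond N4-C8 joins the acylated nitrogen to the alkene's methylene end. The single product is `CO[C@@:9]1(C)[CH2:5][N:2](C)[N:4](C(=O)C(F)(F)F)[CH2:8]1`, a neutral molecule with no formal charges. It contains a saturated five-membered ring of three carbon atoms and two neighbouring nitrogen atoms. In this ring, C5 and C8 are methylene carbons, bonded to N2 and N4 respectively. C9 now has four different substituents, namely the methoxy group, the methyl group, C5 and C8, and the drawing gives it one defined configuration.

All energies are electronic energies in the gas phase; reaction energies are differences between the separate, relaxed molecules of the two sides; the geometries come from B3LYP-D3(BJ)/def2-SVP and stay the same at both levels. At B3LYP/def2-SVP this step's reaction energy is -28.3 kcal/mol; at B3LYP-D3(BJ)/def2-SVP it is -38.2 kcal/mol, a shift of -9.9 kcal/mol. In this class, with 238 steps counted, the median shift is -8.8 kcal/mol, with eight of ten between -10.7 kcal/mol and -7.3 kcal/mol; among those counted, this step lies inside that span. With a further step of this class in hand, the class's rule gives its reaction energy at B3LYP-D3(BJ)/def2-SVP as the one at B3LYP/def2-SVP less 8.8 kcal/mol, usually to within 1.9 kcal/mol, that span's farthest reach from its median; the margin tells how well the one level can stand in for the other in this class, not how accurate either is. This step by the rule: -28.3 kcal/mol less 8.8 kcal/mol comes to -37.1 kcal/mol, where B3LYP-D3(BJ)/def2-SVP gives -38.2 kcal/mol, 1.1 kcal/mol away, inside the margin.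

How often such an estimate holds was counted on some computed cases of the class; for further cases it may hold less often.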